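Which bonds have to be made, and which broken, in `F[C:3][F:4].FC(F)(F)OC[C:7]#[CH:6]>>FC(F)(F)OC[C:7]1=[CH:6][C@:3]1(F)[F:4]`?

The step drawn here, read from left to right, is an addition of a singlet carbene to an alkyne (a cyclopropene forms).

Two bonds form: C3-C6 and C3-C7, and both end on C3. C6-C7 drops from a triple to a double bond. No bond breaks as drawn: each atom that enters the step stays attached to every neighbour it came with.

What is each molecule? The species `F[C:3][F:4]` is difluorocarbene. It has one carbon, C3, and that carbon is bonded to two fluorine atoms, F4 and an unlabelled one, and to nothing else. The species `[CH:6]#[C:7]COC(F)(F)F` is a terminal alkyne, and its triple bond joins C6 and C7. The rest of the molecule is an ether: a methylene group on C7, an oxygen atom on that methylene, and a trifluoromethyl group on that oxygen.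

What sits at the reacting atoms? C3 bears its two fluorine atoms and no hydrogen. C6 is the end of the alkyne and bears one hydrogen. C7 bears no hydrogen, only the methylene group. The two ends of the triple bond therefore differ as drawn. The ether oxygen stands two bonds away from C7, and the trifluoromethyl group stands three bonds away.

What is new in the product, `FC(F)(F)OC[C:7]1=[CH:6][C:3]1(F)[F:4]`? It has a ring of three carbons, C3, C6 and C7, with the double bond between C6 and C7. C3 now bears two fluorine atoms and two ring bonds.

Geometries from B3LYP-D3(BJ)/def2-SVP; on them electronic energies in the gas phase, barriers from the separated molecules.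

This step's barrier is 9.3 kcal/mol at M06-2X/def2-TZVP and 11.1 kcal/mol at ωB97M-V/def2-TZVP: it moves by +1.8 kcal/mol.

For that change the class's median is +1.6 kcal/mol over 30 steps computed alike; eight of ten lie between +0.9 kcal/mol and +1.8 kcal/mol; this step lies at the upper edge of that span.

The barrier at M06-2X/def2-TZVP with the class's median added came within 0.7 kcal/mol of the barrier at ωB97M-V/def2-TZVP in eight of ten or more of these steps: allow for as much on a next step of the class.

For this step the sum is 10.9 kcal/mol and the barrier at ωB97M-V/def2-TZVP 11.1 kcal/mol: 0.2 kcal/mol apart, within the allowance; with nothing added the two barriers lie 1.8 kcal/mol apart; this step is one of the 30 steps counted.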